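Reacting atoms as drawn, for later me: `C[C:1]([CH3:10])=[CH:3][CH-:4][N+:6]#[C:8]c1ccco1>>C[C:1](=[CH2:10])/[CH:3]=[CH:4]\[N:6]=[CH:8]\c1ccco1`. C8 carries a furan ring, joined through the ring carbon next to the oxygen, and its one other neighbour is N6. C10 is a methyl carbon on C1, and C1 also bears a further methyl group and C3. The step drawn here, read from left to right, is a [1,6] shift of hydrogen from a methyl group, cis to the dipole on the far carbon of the vinyl group, to the nitrile carbon of a C-vinyl nitrile ylide, giving a 2-azatriene. In the reactant, C4 has the formal minus charge and one hydrogen, while N6 has the formal plus charge. H10 passes from C10 to C8: H10-C10 breaks and H10-C8 forms. C10-C1 rises to a double bond, C1-C3 drops to a single bond, and C3-C4 rises to a double bond. The nitrogen-carbon link at the nitrile end is drawn triple in the reactant and double in the product. The product carries no formal charges, and C8 has the former H10 beside the furan ring. In its drawing, C1 and N6 stand cis across C3-C4. Every barrier here is an electronic energy at B3LYP-D3(BJ)/def2-SVP; as its zero a barrier has the reactant at its lowest located minimum; the structures are the gas-phase ones throughout, and a solvent model is laid on them in single-point calculations. For this step the calculation gives a barrier of 13.4 kcal/mol in the gas phase and of 14.0 kcal/mol in a conductor-like polarizable continuum model of toluene, a shift of +0.6 kcal/mol with the change of medium. Looking at all 166 counted steps of this class, a median shift of +0.6 kcal/mol is found, and a span of +0.4 kcal/mol to +0.8 kcal/mol for eight of ten; this step, itself counted, lies within that span. Turning to a further step of this class, the barrier in the conductor-like model of toluene is estimated as the one in the gas phase plus 0.6 kcal/mol, in most cases within 0.2 kcal/mol, the farthest that the span runs from its median; what the margin covers is the shift's spread among the counted steps, not a model's error. Put to this step, the rule gives 13.4 kcal/mol plus 0.6 kcal/mol, or 14.0 kcal/mol: to the tenth the barrier computed in the conductor-like model of toluene; the barrier in the gas phase, left as it is, lies 0.6 kcal/mol from the value computed in the conductor-like model of toluene.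

How often such an estimate holds was counted on some computed cases of the class; for further cases it may hold less often.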